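Study note on one fragmentation. The forecaster had the structures, the bonds that change, the level, the medium and the question in front of it. Hidden from it was every number of the calculation. Here is the step it had: `FC(F)(F)[C:2]1=[C:9](C(F)(F)F)[C@@:8]2(c3ccc(Br)cc3)O[C@@H:5]1[CH:4]=[CH:1]2>>FC(F)(F)[C:2]#[C:9]C(F)(F)F.Brc1ccc(-[c:8]2o[cH:5][cH:4][cH:1]2)cc1`.

The step drawn here, read from left to right, is a retro-Diels-Alder loss of an alkyne from a 7-oxanorbornadiene to a furan.

Reading the reactant off the drawing comes next. Six carbons form a ring: C8, C9, C2, C5, C4 and C1. An oxygen bridges C8 and C5, and that closes the bicyclic frame. C2 and C9 share one double bond, and each of them carries a trifluoromethyl group. C1 and C4 share the other double bond, and each of them carries a hydrogen. C8 bears the bromophenyl group, while C5 bears a hydrogen. C9 is bonded to C8, and C2 is bonded to C5. Those two links are the ones that go: C8-C9 breaks and C5-C2 breaks. What leaves is the alkyne with a trifluoromethyl group on each end. What stays is a five-membered ring of C8, C1, C4, C5 and the oxygen, the furan with the bromophenyl group on C8. In the drawn product, C2-C9 rises to a triple bond, C8-C1 and C4-C5 rise to double bonds, and C1-C4 drops to a single bond.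

Now the forecast. The forecaster reasoned that radical or cationic character at C8 would spread into the arene as C8-C9 stretched. The forecaster thought that hydrogen alone on C5 would give no such help. The two trifluoromethyl groups were expected to bias neither end. It therefore expected C8-C9 to be the longer of the two at the transition state and C5-C2 the shorter. It guessed a length for each. The forecaster reasoned that regaining the furan ring would drive the step, but that a carbon-carbon triple bond would be a poor acceptor of the two electrons. It concluded that the fragmentation should be endothermic. On the strength of that, the forecaster guessed one figure for the barrier. The forecaster argued that an uphill step should place the transition state somewhat past the midpoint of bond cleavage. It judged that partial bonding should persist in both bonds. The forecaster concluded that the transition state should be central.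

On to the calculation, starting with the energies. For these, what follows is enthalpy at ωB97M-V/def2-TZVP on geometries from B3LYP-D3(BJ)/def2-SVP in the gas phase wherever nothing else is named, with each barrier counted from the reactant at its lowest located minimum. The path has a single stage. Between the two sides of the equation stands a reaction energy of 21.9 kcal/mol in enthalpy between the separate, relaxed molecules of the two sides at ωB97M-V/def2-TZVP//B3LYP-D3(BJ)/def2-SVP in the gas phase. The climb to the saddle point comes to a 34.1 kcal/mol barrier in enthalpy above the reactant at its lowest located minimum at ωB97M-V/def2-TZVP//B3LYP-D3(BJ)/def2-SVP in the gas phase. The blind forecast of 32.0 kcal/mol for the barrier in enthalpy above the reactant at its lowest located minimum at ωB97M-V/def2-TZVP//B3LYP-D3(BJ)/def2-SVP in the gas phase came out 2.1 kcal/mol too low.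

What about the geometry? Start at the aryl-bearing end, with C8-C9 measuring 1.58 Å at the reactant end of the path. The saddle point of the path has C8-C9 measuring 2.36 Å at the transition state. The forecast of 2.35 Å for C8-C9 came out 0.01 Å too short, which counts as a hit. The hydrogen-bearing end opens with C5-C2 measuring 1.55 Å at the reactant end of the path. At the saddle point we find C5-C2 measuring 2.01 Å at the transition state. The forecast of 2.05 Å for C5-C2 came out 0.04 Å too long, which counts as a hit.

Then the electronic side of the same structure. The charges are IAO charges and the bond orders are of Wiberg's kind, in the IAO basis, at B3LYP-D3(BJ)/def2-SVP. For the two bonds on their way out, the bond order of C5-C2 at the transition state, 0.44, is larger than that of C8-C9, 0.27. Between the two carbons that end up in the alkyne, the saddle point has a C2-C9 bond order of 2.33 at the transition state. Around the ring that becomes the furan, the same structure has a C8-C1 bond order of 1.28, a C4-C5 bond order of 1.26 and a C1-C4 bond order of 1.56.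

Charges go in pairs, one atom at a time. For the aryl-bearing carbon the pair is 0.21 e on C8 at the reactant end of the path and 0.21 e on C8 at the transition state. At the hydrogen-bearing bridgehead the pair is 0.08 e on C5 at the reactant end of the path and 0.06 e on C5 at the transition state. One alkyne carbon has -0.04 e on C2 at the reactant end of the path and -0.08 e on C2 at the transition state. Its partner has -0.04 e on C9 at the reactant end of the path and -0.12 e on C9 at the transition state.

How far have the two bonds come at the saddle point? C8-C9 has covered 71% of the way to its product bond order. C5-C2 has covered 54% of the way to its product bond order. On average the two breaking bonds stand at 62% of their change in bond order. The blind forecast that the transition state would be central does not hold: the saddle point is late.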